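The bonds to be made and to be broken are read from the drawn reaction: `C/[N:1]=[N+:6](\C)[N-:5]c1c(F)c(F)c(F)c(F)c1F.[CH:8]#[CH:2]>>C[N:1]1[N:6](C)[N:5](c2c(F)c(F)c(F)c(F)c2F)[CH:2]=[CH:8]1`. The step drawn here, read from left to right, is a 1,3-dipolar cycloaddition of an azimine to an alkyne. The left side holds two molecules. The azimine `C/[N:1]=[N+:6](\C)[N-:5]c1c(F)c(F)c(F)c(F)c1F` is an open chain of three nitrogen atoms, with N6 joined to both N1 and N5. N1 is joined to N6 by a double bond and carries a methyl group. N6 bears the formal positive charge and a second methyl group. N5 bears the formal negative charge and is joined to one ring carbon of a pentafluorophenyl group, a six-membered carbon ring with a fluorine atom on each of its other five carbons. The alkyne `[CH:8]#[CH:2]` consists of C8 and C2, joined by a triple bond, with one hydrogen atom on each carbon. Two new bonds appear on the product side: N1-C8 forms at one end of the azimine and N5-C2 forms at the other. No pair of atoms bonded on the left is unbonded on the right. N1-N6 drops to a single bond, and C8-C2, triple in the alkyne, stands as a double bond in the product. The product `C[N:1]1[CH:8]=[CH:2][N:5](c2c(F)c(F)c(F)c(F)c2F)[N:6]1C` is one neutral molecule built on a five-membered ring of three adjacent nitrogen atoms and two adjacent carbon atoms. The formal charges of N5 and N6 are absent from it as drawn, and N1, N6 and N5 each have three single bonds. One set of geometries, optimised at B3LYP-D3(BJ)/def2-SVP, serves both levels; all energies are electronic energies in the gas phase; reaction energies are differences between the separate, relaxed molecules of the two sides. This step's reaction energy is -50.3 kcal/mol at M06-2X/def2-TZVP and -52.2 kcal/mol at ωB97M-V/def2-TZVP: the reaction energy shifts by -1.9 kcal/mol. Among the 413 steps counted for this class, the median shift is -2.8 kcal/mol, with eight of ten between -3.7 kcal/mol and -1.8 kcal/mol; this step, one of those counted, lies inside that span. On a further step of the class, take 2.8 kcal/mol off its reaction energy at M06-2X/def2-TZVP to estimate the one at ωB97M-V/def2-TZVP, with a margin of 1.0 kcal/mol (how far the span above reaches from its median); the margin is on the shift between the two levels alone, not on how accurate either level is. This step by the rule: -50.3 kcal/mol less 2.8 kcal/mol comes to -53.1 kcal/mol; the value computed at ωB97M-V/def2-TZVP is -52.2 kcal/mol, 0.9 kcal/mol away, inside the margin.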